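`C[C@:2]1(c2ccc(C#N)cc2)[CH:4]=[CH:3][CH2:6][S:8]1(=O)=O`

How far along its path does the saddle point of this step lie, and does the step go with its class?

The bonds at stake are C2-S8, C6-S8, C2-C4, C3-C6 and C4-C3, all five of them in this reaction: `C[C@:2]1(c2ccc(C#N)cc2)[CH:4]=[CH:3][CH2:6][S:8]1(=O)=O>>C/[C:2](c1ccc(C#N)cc1)=[CH:4]\[CH:3]=[CH2:6].O=[S:8]=O`. The step drawn here, read from left to right, is a cheletropic loss of sulfur dioxide from a 3-sulfolene to a diene.

Let us read the left side slowly. The reactant, `C[C@:2]1(c2ccc(C#N)cc2)[CH:4]=[CH:3][CH2:6][S:8]1(=O)=O`, is a ring of five atoms, and walking round it we meet C2, C4, C3, C6 and S8, then C2 again. S8 is a sulfur carrying two oxygens, each drawn with a double bond, so the ring holds a sulfonyl group. C4 and C3 are the two ring carbons joined by the double bond, and each of them has one hydrogen. C6 is a methylene carbon between C3 and S8.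

C2 needs a closer look. It has no hydrogen, and its four neighbours are S8, C4, a methyl group and a phenyl ring, all different, so C2 is a stereocentre and is drawn with a defined configuration. The phenyl ring has a cyano group at the position para to C2. The two carbons bonded to S8 differ as drawn: C2 carries the methyl group and the phenyl ring, C6 two hydrogens.

Now the right side, where two molecules stand. `O=[S:8]=O` is sulfur dioxide: S8 keeps its two oxygens and is bonded to no carbon. `[CH2:6]=[CH:3]/[CH:4]=[C:2](\C)c1ccc(C#N)cc1` is the diene, an open chain of four carbons running C6, C3, C4, C2. The methyl group and the phenyl ring stay on C2, at one end of the chain, and C6 is the methylene end at the other.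

Take the changes one bond at a time. C2-S8 breaks. C6-S8 breaks. These are the two bonds that break, and both belong to the same sulfur. C2-C4 rises to a double bond. C3-C6 rises to a double bond. C4-C3 drops to a single bond. No pair of atoms that starts unbonded ends up bonded, so the four carbons stay linked in the same sequence. The bonds of the methyl group, the phenyl ring and the cyano group stand outside the list of changes. Every one of the five changing bonds lies among C2, C4, C3, C6 and S8, the five atoms of the ring.

A bond's progress is the share made of its change in Wiberg bond order from end to end of the path; the energies, electronic, in the gas phase, at B3LYP-D3(BJ)/def2-SVP, count from the minimum at the reactant end of the path. The barrier comes to 18.0 kcal/mol, the reaction energy to -1.7 kcal/mol. At the saddle point C2-S8 measures 2.45 Å (bond order 0.25) and C6-S8 measures 2.29 Å (bond order 0.36). 58%: so far, on the mean, the two breaking bonds have come at the saddle point; over 408 steps of the class, computed alike, the median is 54%, and the middle eight tenths run from 50% to 58%: this step lies at the upper edge of that span, within a point of its end. Cut in two at their median reaction energy, +1.1 kcal/mol, these steps stand so: the half with the lower reaction energies has its saddle points at a median of 54%, the other half at 55%: within a point of each other: in this class the two halves do not part; this step is of the half with the lower reaction energies. Three classes computed alike, in the order of their median reaction energies, each with that median and with the median of how far the bonds have come at its saddle points: a retro-Diels-Alder loss of dinitrogen from a 3,6-dihydropyridazine to a diene, 274 steps: -31.5 kcal/mol, 38%; a hetero-Diels-Alder reaction of a diene with a heterodienophile, 614 steps: -15.4 kcal/mol, 43%; this step's class, 408 steps: +1.1 kcal/mol, 54%. Eight of ten or more of the steps of this step's class keep within 4 points of its median; allow for as much on a next step of the class. On the same geometries the more reliable ωB97M-V/def2-TZVP gives this step a barrier of 32.6 kcal/mol and a reaction energy of +11.1 kcal/mol. In electronic energy the step is therefore uphill, not downhill. At ωB97M-V/def2-TZVP the median reaction energy for this step's class would be about +14 kcal/mol in place of +1.1 kcal/mol.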